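`COC[C@H:1]1[CH:7]=[CH:2][CH2:4][C:5](=O)[O:3]1`

A: C1 carries the methoxymethyl group. It is bonded to the ring oxygen O3 and to C7, and C7 is one end of the double bond C2-C7. On the other side of O3 stands C5, the carbonyl carbon of the ester group, and C5 is bonded to the methylene carbon C4, which closes the ring at C2.

B: And the molecule as a whole?

A: The reactant `COC[C@H:1]1[CH:7]=[CH:2][CH2:4][C:5](=O)[O:3]1` is a six-membered ring. It goes over into `C=C/C=C/COC` and `O=C=O`.

B: Which bonds does that touch?

A: Two bonds break, C4-C5 and C1-O3. C4-C2 and C7-C1 each rise to a double bond, O3-C5 rises to a double bond, and C2-C7 drops to a single bond.

B: What would one expect from the structures alone?

A: The forecaster reasoned that electrons would move in a closed loop, with a single transition state and no intermediate. It expected the path to run in one stage.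

B: Would the two breaking bonds go alike?

A: The forecaster argued that stretching C1-O3 would build positive character at C1 and spread it over C7 and C2. It expected O3, as part of the ester group, to take up the negative character. C4-C5 should gain less from polarization, so the forecaster expected C1-O3 to run ahead of it.

B: And the place of the transition state on the path?

A: The forecaster reasoned from the reverse addition of a diene to carbon dioxide. That addition should have an early transition state, so the extrusion should have a late one. The forecaster also argued that two strong bonds would have to break at once, and that this would set the height of the barrier.

B: Then let us walk the path. On what terms?

A: What follows is electronic energy at B3LYP-D3(BJ)/def2-SVP in the gas phase wherever nothing else is named, with each barrier counted from the minimum at the reactant end of the path. The bond orders are of Wiberg's kind, in the IAO basis and the charges are IAO charges.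

B: Where do the two ring bonds stand at the low end of the stretch?

A: At 2% of the stretch of the path in which the bonds change the electronic energy at B3LYP-D3(BJ)/def2-SVP in the gas phase is 10.1 kcal/mol above the minimum at the reactant end of the path, with C4-C5 at 1.52 Å (bond order 0.95), C1-O3 at 1.61 Å (0.82).

B: Next, the sequence of those two bonds. Which one moves first?

A: C1-O3 reaches half of its change at 39% of the stretch of the path in which the bonds change. C4-C5 reaches half of its change at 62% of that stretch. On the sequence, the blind forecast that C1-O3 would change before C4-C5 along the path holds: along the path C1-O3 changes before C4-C5.

B: Where on the path does the saddle point stand?

A: The transition state lies at 54% of the stretch of the path in which the bonds change. At that saddle point, C1-O3 is further along than C4-C5 at the transition state. As to its place on the path, the blind forecast that the transition state would be late does not hold: judged by how far the bond changes have come, the transition state is central.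

B: How high is it?

A: The calculation gives a barrier of 34.3 kcal/mol in electronic energy above the minimum at the reactant end of the path at B3LYP-D3(BJ)/def2-SVP in the gas phase. Right beside it stands a barrier of 40.1 kcal/mol in electronic energy above the minimum at the reactant end of the path at ωB97M-V/def2-TZVP//B3LYP-D3(BJ)/def2-SVP in the gas phase. The blind forecast of 42.0 kcal/mol for the barrier in electronic energy above the minimum at the reactant end of the path at B3LYP-D3(BJ)/def2-SVP in the gas phase lies 7.7 kcal/mol over the calculated value.

B: What do the two ring bonds look like on the way to the products?

A: On that side of the saddle point, at 75% of the stretch of the path in which the bonds change the electronic energy at B3LYP-D3(BJ)/def2-SVP in the gas phase is 28.2 kcal/mol above the minimum at the reactant end of the path, with C4-C5 at 2.06 Å (bond order 0.28), C1-O3 at 2.37 Å (0.07). For the shape of the path as a whole, the blind forecast that the path would run in one stage holds: the path runs in one stage.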